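`C[C@:1]1(c2cc(F)cc(F)c2)[CH2:3][C:9](=O)[O:2]1`

Look at C1 in `C[C@:1]1(c2cc(F)cc(F)c2)[CH2:3][C:9](=O)[O:2]1`: it carries a methyl group and a difluorophenyl ring, and it is bonded to the ring oxygen O2 and the ring methylene C3. The carbonyl carbon C9 sits between C3 and O2. The molecule has a four-membered ring with the ester group built into it.

In this step C1-C3 breaks and O2-C9 breaks. C1-O2 rises to a double bond, giving the ketone `CC(=O)c1cc(F)cc(F)c1`. C3-C9 rises to a double bond, giving the ketene `C=C=O`. One molecule goes in and two come out.

How high is the pass between them? And when a colleague quotes me "the barrier", which number do I ask for? I start by fixing the terms: barriers are counted from the reactant at its lowest located minimum; unless something else is named they are given in electronic energy, in the gas phase, at ωB97M-V/def2-TZVP//B3LYP-D3(BJ)/def2-SVP. On that count, the calculation finds a barrier of 55.0 kcal/mol in electronic energy above the reactant at its lowest located minimum at ωB97M-V/def2-TZVP//B3LYP-D3(BJ)/def2-SVP in the gas phase.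

That figure treats the atoms as standing still, and a working chemist has vibrating molecules in hand. With zero-point energy included, the step has a barrier of 52.0 kcal/mol in electronic energy with zero-point energy above the reactant at its lowest located minimum at ωB97M-V/def2-TZVP//B3LYP-D3(BJ)/def2-SVP in the gas phase.

The enthalpy of activation is the heat content of the saddle point minus that of the starting molecule, thermal motion included. For this quantity the step shows a barrier of 52.5 kcal/mol in enthalpy above the reactant at its lowest located minimum at ωB97M-V/def2-TZVP//B3LYP-D3(BJ)/def2-SVP in the gas phase.

Free energy is the next kind of energy to look at, and here the calculation arrives at a barrier of 51.6 kcal/mol in free energy (harmonic, 1 atm) above the reactant at its lowest located minimum at ωB97M-V/def2-TZVP//B3LYP-D3(BJ)/def2-SVP in the gas phase.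

What becomes of that figure when the low modes get separate treatment? The step then has a barrier of 51.5 kcal/mol in free energy (low modes after Grimme, 1 atm) above the reactant at its lowest located minimum at ωB97M-V/def2-TZVP//B3LYP-D3(BJ)/def2-SVP in the gas phase.

And what of the standard state? The harmonic treatment comes out at a barrier of 51.6 kcal/mol in free energy (harmonic, 1 M) above the reactant at its lowest located minimum at ωB97M-V/def2-TZVP//B3LYP-D3(BJ)/def2-SVP in the gas phase. The Grimme treatment on that same standard state comes out at a barrier of 51.5 kcal/mol in free energy (low modes after Grimme, 1 M) above the reactant at its lowest located minimum at ωB97M-V/def2-TZVP//B3LYP-D3(BJ)/def2-SVP in the gas phase.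

Where does the count begin? Only one molecule goes in, so the reactant alone is the base of the count. The end of the path itself has a minimum, a starting point in its own right. Counted from there, the step has a barrier of 55.0 kcal/mol in electronic energy above the minimum at the reactant end of the path at ωB97M-V/def2-TZVP//B3LYP-D3(BJ)/def2-SVP in the gas phase.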